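`C/[CH:6]=[CH:7]\N.[H]/N=[C:9](/C)[NH2:4]`

Bonds to make: C9-C6 and N4-C7; bond to break: C9-N4; the whole reaction as drawn is `C/[CH:6]=[CH:7]\N.[H]/N=[C:9](/C)[NH2:4]>>[H]/N=[C:9](/C)[C@H:6](C)[CH:7](N)[NH2:4]`. A carbon-carbon bond forms, a carbon-nitrogen bond forms, a carbon-nitrogen bond breaks and a carbon-carbon double bond becomes a single bond: this pattern the step shares with the other members of its class, steps that start from two molecules, all from a public data set, all recomputed at one level. In the steps of one class the same bonds change and the same ones share an atom; the members have at most 10 non-hydrogen atoms.

One partner is an enamine with a chain of three carbons. C6 and C7 are joined by the double bond, C6 bears a methyl group and a hydrogen, and C7 bears an amino group and a hydrogen. As drawn, the methyl and amino groups stand on the same side of that double bond. The other partner is acetamidine. Its central carbon, C9, bears a methyl group, an imine nitrogen with one hydrogen, and N4, an amino nitrogen with two hydrogens. C9-N4 is the single bond between that central carbon and its amino nitrogen, and this is the bond that breaks. The two ends of it are taken up across the double bond of the enamine: C9 bonds to C6, N4 bonds to C7, and C7-C6 drops to a single bond. At the saddle point the reacting atoms C9, C6, C7 and N4 form a ring of four atoms. New in the product, `[H]/N=[C:9](/C)[C@H:6](C)[CH:7](N)[NH2:4]`, are these: C6 bears C9, C7, a methyl group and a hydrogen, and is a stereocentre as drawn; C7 bears two amino groups and a hydrogen; C9 bears C6 in place of N4.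

One level throughout, B3LYP-D3(BJ)/def2-SVP, geometries and harmonic frequencies included; 298.15 K, ideal gases at 1 atm each; in this class two molecules meet at the saddle point; each barrier is taken from the separated molecules. The Gibbs free energy of activation is the electronic barrier plus the changes in zero-point energy and thermal enthalpy, plus the entropy term, which is minus the temperature times the change in entropy. This step's barrier: 51.9 kcal/mol in electronic energy, 66.9 kcal/mol in free energy; the correction is +15.0 kcal/mol. Taken alone the entropy term amounts to +15.0 kcal/mol; joining two freely moving molecules into one unit at the saddle point trades translation and rotation for vibration. In the 210 steps counted for this class the median correction is +14.1 kcal/mol, four in five from +12.6 kcal/mol to +15.5 kcal/mol; this step's correction lies inside that range. For a further step of the class: its electronic barrier plus 14.1 kcal/mol, margin 1.5 kcal/mol: enough in at least four of five counted steps. Checked on this step itself: 66.0 kcal/mol from the rule, 66.9 kcal/mol from the calculation, a distance of 0.9 kcal/mol, inside the margin.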